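`C[C:4](=O)[O:8]/[CH:6]=[CH:9]\[C:2](c1cccc(F)c1)=[O:3]`

Let me read what is drawn. An acetyl group sits on O8. C4 is the acetyl carbon. O8 is bonded to C6, and C6 is double-bonded to C9. C9 carries C2. C2 bears the fluorophenyl ring and the ketone oxygen O3. The chain runs O8, C6, C9, C2, O3, with C4 attached at one end.

The step as drawn: `C[C:4](=O)[O:8]/[CH:6]=[CH:9]\[C:2](c1cccc(F)c1)=[O:3]>>C[C:4](=O)[O:3]/[C:2](c1cccc(F)c1)=[CH:9]\[CH:6]=[O:8]`.

As drawn, from left to right, this step is a 1,5-shift of an acyl group between the two oxygens of an enol ester of a 1,3-dicarbonyl compound.

I read the changes next. O3-C4 forms. O8-C4 breaks. C2-C9 rises to a double bond, and so does C6-O8. O3-C2 drops to a single bond, and so does C9-C6. C2 keeps the fluorophenyl ring and now carries the acetyl group through O3. C6 becomes an aldehyde carbon.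

I start with what the forecaster made of this. The forecaster reasoned that O3 would be moderately nucleophilic and that C4 would be only weakly electrophilic. It expected an addition-like transfer. The forecaster pictured the acetyl carbonyl taking up the extra electron density while the old bond stayed largely intact. O3-C4 should therefore run ahead of O8-C4. The forecaster concluded that a tetrahedral species with both oxygens bonded would be no minimum, and it expected a single stage with no intermediate. The forecaster judged that both ends would keep comparable conjugation, and it expected a transition state roughly midway. The forecaster thought that this migration would not be easy. It reasoned that partial charge separation and a distorted chain would cost energy.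

Now the path. The level is B3LYP-D3(BJ)/def2-SVP in the gas phase and the energies are given in electronic energy, unless something else is named; a barrier is counted from the minimum at the reactant end of the path. Charges are IAO charges and bond orders are Wiberg bond orders in the IAO basis.

I watch C4 and its two oxygens. At 50% of the stretch of the path in which the bonds change the electronic energy at B3LYP-D3(BJ)/def2-SVP in the gas phase is 11.9 kcal/mol above the minimum at the reactant end of the path, with O3-C4 at 1.80 Å (bond order 0.41), O8-C4 at 1.72 Å (0.50).

Where does the transition state lie? The transition state comes at 53% of the stretch of the path in which the bonds change. For the location, the blind forecast that the transition state would be central holds: judged by how far the bond changes have come, the transition state is central.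

How high is it? The saddle point stands at a barrier of 12.1 kcal/mol in electronic energy above the minimum at the reactant end of the path at B3LYP-D3(BJ)/def2-SVP in the gas phase. The same saddle point carries a barrier of 14.4 kcal/mol in electronic energy above the minimum at the reactant end of the path at ωB97M-V/def2-TZVP//B3LYP-D3(BJ)/def2-SVP in the gas phase. The blind forecast of 30.0 kcal/mol for the barrier in electronic energy above the minimum at the reactant end of the path at B3LYP-D3(BJ)/def2-SVP in the gas phase was 17.9 kcal/mol too high.

I take the two bonds at C4 one at a time. O3-C4 is half changed at 55% of the stretch of the path in which the bonds change, and O8-C4 is half changed at 51% of that stretch. Concerning the sequence, the blind forecast that O3-C4 would change before O8-C4 along the path stays open: the calculation does not settle it. On the shape of the path, the forecast that the path would run in one stage holds: along the path the bonds change in one stage.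

I turn to O3-C4 and O8-C4 once more. At 98% of the stretch of the path in which the bonds change the electronic energy at B3LYP-D3(BJ)/def2-SVP in the gas phase is 2.2 kcal/mol above the minimum at the reactant end of the path, with O3-C4 at 1.43 Å (bond order 0.88), O8-C4 at 2.38 Å (0.06).

At 98% of that stretch the path is not yet at its end: the energy there lies 2.2 kcal/mol above the minimum at the product end of the path. The calculation gives a reaction energy of 0.0 kcal/mol in electronic energy between the minima at the two ends of the path at B3LYP-D3(BJ)/def2-SVP in the gas phase.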